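Start with the groups. In `CCC(=O)[C:4]#[N+:1][S-:6]` the carbon end, C4, carries a propanoyl group: the ketone carbonyl carbon is bonded directly to C4, and an ethyl group stands on the other side of that carbonyl. C4 is joined to N1 by a triple bond, and N1 to S6 by a single bond. N1 has the formal plus charge, S6 has the formal minus charge, and S6 is the terminal atom, so this molecule is a nitrile sulfide with a ketone group on its carbon.

The partner, `COC(=O)[C:2]#[C:7]C(F)(F)F`, is an alkyne substituted at both ends, with no hydrogen on either alkyne carbon. C2 carries a methyl ester group, attached through the ester's carbonyl carbon. C7 carries a trifluoromethyl group.

In this one step, two new bonds form: C4-C2, between the ketone-bearing carbon and the ester-bearing carbon, and S6-C7, between the sulfur end and the carbon bearing the trifluoromethyl group. C4-N1 and C2-C7, each drawn as a triple bond at the start, come out as ring bonds with their order down.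

The product is `CCC(=O)[c:4]1[n:1][s:6][c:7](C(F)(F)F)[c:2]1C(=O)OC`, an isothiazole: a five-membered ring of three carbons with a nitrogen and a sulfur next to each other. Going round the ring, N1 is bonded to S6, S6 to C7, C7 to C2, C2 to C4, and C4 back to N1. The formal charges on N1 and S6 are gone. The propanoyl group stays on C4, next to N1. The methyl ester stays on C2, between C4 and C7, so the ketone and ester groups end up on neighbouring ring carbons. The trifluoromethyl group stays on C7, next to S6. No bond inside any of these three groups changes.

39 reactions that we have computed ourselves make up a card of this reaction's class: each, as drawn, a 1,3-dipolar cycloaddition of a nitrile sulfide to an alkyne, each with a path that joins its two ends; all of them pair a nitrile sulfide with an internal alkyne, and vary in the group on the nitrile sulfide's carbon and in the group on the beta carbon of the alkynoate. At ωB97M-V/def2-TZVP//B3LYP-D3(BJ)/def2-SVP in the gas phase, all energies are electronic; a barrier counts from the separated molecules. Eight of ten barriers of the card lie between 2.6 kcal/mol and 9.3 kcal/mol; the median is 5.6 kcal/mol. The card's test on itself: each member is left out in turn and given the median of the others; the mean absolute error is 2.5 kcal/mol, and 44% of the estimates lie within two kcal/mol. This reaction's own estimate, made without it, is 5.9 kcal/mol. The calculation gives a barrier of 2.3 kcal/mol. Against the card's middle eight tenths this barrier lies under the span's lower end. At 3.6 kcal/mol too high, the estimate's miss is larger than the card's mean error of 2.5 kcal/mol. At the saddle point, C4-C2: between 2.30 Å and 2.51 Å in eight of ten of the card's reactions, 2.41 Å by the card's estimate, 2.41 Å in the calculation; S6-C7: between 2.61 Å and 2.88 Å in eight of ten of the card's reactions, 2.71 Å by the card's estimate, 2.68 Å in the calculation. Judged by how far the bond changes have come, the transition state is early.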